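Start with what the drawing of `C=C[c:6]1[c:3](N)[c:5]1=O` shows. C3, C5 and C6 make a ring of three carbon atoms. C3 bears an amino group, C5 bears the carbonyl oxygen, and C6 bears a vinyl group. In the product `C=C[C:6]([C-:3]=[NH2+])=[C:5]=O` the ring is gone: C3 and C5 are no longer joined, C5 stands in a chain between C6 and oxygen with a double bond to each side, and C3 is drawn with a negative formal charge next to a positively charged nitrogen.

What has to happen, then? The bond C5-C3 breaks. The bond C5-C6, written as a ring bond in the starting material, is drawn as a double bond in the product, while C3-C6 drops to a single bond and the bond from C3 to nitrogen rises from single to double. At the saddle point the reacting atoms form a ring of three atoms.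

A sceptic asks what a barrier for this opening means until its conditions are named. The saddle point and the minima on both sides were optimised at B3LYP-D3(BJ)/def2-SVP; every other level is a single point on those structures. The convention comes next: what follows is electronic energy at B3LYP-D3(BJ)/def2-SVP in the gas phase wherever nothing else is named, with each barrier counted from the minimum at the reactant end of the path.

How high is the climb at the geometry's own level, and what do the other two levels make of it? Over the three levels, the barrier in electronic energy above the minimum at the reactant end of the path in the gas phase, always with the saddle point and the minima on both sides as optimised at B3LYP-D3(BJ)/def2-SVP, comes to 28.2 kcal/mol at B3LYP-D3(BJ)/def2-SVP, 28.5 kcal/mol at B3LYP/def2-SVP and 28.7 kcal/mol at ωB97M-V/def2-TZVP.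

And where does the path end relative to its start? At the geometry's own level the ring opening has a reaction energy in electronic energy between the minima at the two ends of the path at B3LYP-D3(BJ)/def2-SVP in the gas phase that comes to 13.4 kcal/mol. With the dispersion term left out, the same step has a reaction energy in electronic energy between the minima at the two ends of the path at B3LYP/def2-SVP//B3LYP-D3(BJ)/def2-SVP in the gas phase that comes to 14.1 kcal/mol. The third level yields a reaction energy in electronic energy between the minima at the two ends of the path at ωB97M-V/def2-TZVP//B3LYP-D3(BJ)/def2-SVP in the gas phase that comes to 13.9 kcal/mol.

How much does the barrier move when the level is changed? Taking the levels in the same order, in electronic energy in the gas phase, the change from B3LYP-D3(BJ)/def2-SVP to B3LYP/def2-SVP//B3LYP-D3(BJ)/def2-SVP moves the barrier, counted from the minimum at the reactant end of the path, by 0.2 kcal/mol, which counts as about the same. For the remaining level, in electronic energy in the gas phase, the change from B3LYP-D3(BJ)/def2-SVP to ωB97M-V/def2-TZVP//B3LYP-D3(BJ)/def2-SVP moves the barrier, counted from the minimum at the reactant end of the path, by 0.4 kcal/mol, which counts as about the same.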